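Which bonds have to be made and broken to get from one side to the other of `C[C:4](C)([C:8]#[CH:5])[O:1][S@@:2](=O)c1cccc(Cl)c1>>C[C:4](C)=[C:8]=[CH:5][S:2](=O)(c1cccc(Cl)c1)=[O:1]`?

The step drawn here, read from left to right, is a [2,3] rearrangement of a propargyl sulfinate to an allenyl sulfone.

The bond to make is C5-S2, and the bond to break is C4-O1. On the left stands the propargyl sulfinate. O1 links C4 to S2, and S2 also carries a further oxygen by a double bond and a benzene ring with a chlorine meta to the sulfur. The drawing marks S2 as a stereocentre. C4 bears two methyl groups and the alkyne carbon C8, and C8 is triply bonded to C5, the alkyne end, which holds one hydrogen. Read along the backbone, the atoms run S2, O1, C4, C8, C5, a chain of five, and the new bond C5-S2 joins its two ends.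

On the right stands the allenyl sulfone. O1 is bonded to S2 alone, and O1-S2 rises to a double bond. S2 bears two doubly bonded oxygens, the chlorinated ring and C5, and the drawing gives it no stereo mark. C8-C4 rises to a double bond, and C5-C8, triple on the left, is a double bond on the right. C8 is the central carbon of the allene and bears no substituent. C4 at one end holds the two methyl groups, and C5 at the other end holds its hydrogen and the sulfonyl group.

The two levels differ in how the energy is computed, not in the structures: the geometries are those of B3LYP-D3(BJ)/def2-SVP; the energies are electronic, in the gas phase; by reaction energy is meant the difference between the reactant and the product, each at its lowest located minimum.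

For this step the calculation gives a reaction energy of -2.8 kcal/mol at B3LYP-D3(BJ)/def2-SVP and of -13.3 kcal/mol at ωB97M-V/def2-TZVP; that is a shift of -10.5 kcal/mol.

Among the 85 steps counted for this class, the shift has a median of -12.5 kcal/mol, eight of ten from -13.7 kcal/mol to -11.4 kcal/mol; this step is not among those counted; it lies over that span.

As to a further step of the class, the reaction energy at ωB97M-V/def2-TZVP is estimated as the one at B3LYP-D3(BJ)/def2-SVP less 12.5 kcal/mol, give or take 1.2 kcal/mol, as far as that span reaches from the median; that margin is on the change of level alone.

On this step: -2.8 kcal/mol less 12.5 kcal/mol gives -15.3 kcal/mol; the value computed at ωB97M-V/def2-TZVP is -13.3 kcal/mol, a gap of 2.0 kcal/mol, outside the margin; if the 12.5 kcal/mol is left out, the gap comes to 10.5 kcal/mol.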